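In acetaldehyde, `C[CH:2]=[O:7]`, the carbonyl carbon C2 carries a methyl group and a hydrogen and is doubly bonded to O7. In methacrolein, `C=[C:8](C)[CH:9]=O`, C8 is the inner carbon of the alkene: it bears a methyl group, a terminal methylene group and the formyl carbon C9. The product `C=[C:8](C)[C@@H:2](C)[O:7][CH:9]=O` is a formate ester, and a reading of its labels tells what must happen. C8 is now attached to C2, so C8-C2 forms. O7 is now attached to the formyl carbon, so C9-O7 forms. The link between the alkene carbon and its formyl group is gone, so C8-C9 breaks. C2-O7 drops to a single bond. The alkene and the carbon-oxygen double bond of the formyl group are drawn alike on both sides. In effect the carbonyl group of acetaldehyde is inserted between C8 and C9, and C2 becomes a stereocentre with four different substituents.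

At the saddle point the reacting atoms C2, O7, C9 and C8 form a ring of four atoms. The saddle point and the minima on both sides were optimised at B3LYP-D3(BJ)/def2-SVP in the gas phase; every other level is a single point on those geometries. Two questions are open. How high is the barrier for an exchange of bonds within this ring? How does the number differ among the levels applied to it?

A convention is needed for the energies: unless something else is named, an energy here is an electronic energy at B3LYP-D3(BJ)/def2-SVP in the gas phase, and a barrier is counted from the separated molecules. For the insertion step, on the geometries optimised at B3LYP-D3(BJ)/def2-SVP, the saddle point's and those of the minima on both sides, the barrier in electronic energy above the separated molecules in the gas phase comes to 58.5 kcal/mol at B3LYP-D3(BJ)/def2-SVP, 64.6 kcal/mol at B3LYP/def2-SVP, 60.7 kcal/mol at M06-2X/def2-TZVP and 61.7 kcal/mol at ωB97M-V/def2-TZVP.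

What does the dispersion term contribute to the first of these numbers? Here, at B3LYP-D3(BJ)/def2-SVP, in electronic energy, the D3(BJ) dispersion term lowers the barrier, counted from the separated molecules, by 6.0 kcal/mol.

The shifts against the level of the geometry remain, taken in the same order of levels. For the first of the triple-zeta levels, in electronic energy in the gas phase, the change from B3LYP-D3(BJ)/def2-SVP to M06-2X/def2-TZVP//B3LYP-D3(BJ)/def2-SVP raises the barrier, counted from the separated molecules, by 2.2 kcal/mol. For the second, in electronic energy in the gas phase, the change from B3LYP-D3(BJ)/def2-SVP to ωB97M-V/def2-TZVP//B3LYP-D3(BJ)/def2-SVP raises the barrier, counted from the separated molecules, by 3.2 kcal/mol.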